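Take the reaction as drawn, and look at what sits on the reacting atoms: `C1CC1[N+:2](=[CH2:4])[O-:7].C/[N:9]=[CH:1]/CC(F)F>>C[N:9]1[O:7][N:2](C2CC2)[CH2:4][C@H:1]1CC(F)F`. The step drawn here, read from left to right, is a 1,3-dipolar cycloaddition of a nitrone to an imine. This way round is one of two ways in which these two partners could add; calculation alone does not settle which way such partners take in an experiment.

What do you see in the first molecule, the nitrone? Its nitrogen, N2, carries a formal plus charge and a cyclopropyl group. N2 is double-bonded to C4, a methylene end, and single-bonded to O7, which carries a formal minus charge. And the second molecule, the imine? Its nitrogen, N9, bears a methyl group and is double-bonded to C1. C1 holds one hydrogen and a methylene that leads on to a difluoromethyl group. Which bonds change, then? C4-C1 forms, joining the methylene end of the nitrone to the imine carbon. O7-N9 forms, joining the nitrone oxygen to the imine nitrogen. C4-N2 drops to a single bond, and C1-N9 drops to a single bond. What is new in the product? It holds a five-membered ring of two carbons, two nitrogens and one oxygen, and both formal charges are gone. O7 now links two nitrogens, and C1 is now a stereocentre.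

One level throughout, B3LYP-D3(BJ)/def2-SVP, gas phase, geometries and harmonic frequencies included; in this class two molecules meet at the saddle point; each barrier is taken from the separated molecules. To the electronic barrier is added the change in zero-point energy, the energy that a molecule's vibrations keep even at absolute zero. This step's barrier goes from 13.1 kcal/mol in electronic energy to 14.9 kcal/mol with zero-point energy: by +1.8 kcal/mol. With 65 of the class's steps counted the median correction is +2.0 kcal/mol; four in five range from +1.6 kcal/mol to +2.2 kcal/mol; the step told here lies inside that range. With 2.0 kcal/mol added, the electronic barrier met the barrier with zero-point energy within 0.4 kcal/mol in at least four of five counted steps; the same serves for a further step of the class. Here: 15.1 kcal/mol by the sum, 14.9 kcal/mol by the calculation: 0.2 kcal/mol apart, inside the margin.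

How often such an estimate holds was counted on some computed cases of the class; for further cases it may hold less often.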